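Nothing can be claimed before the drawn structures are read: `O=C(N1[C@H](C[OH:6])[C@@H](c2ccc(-c3ccncc3)cc2)[C@H]1C#N)NCCC.[n+:8]1(ccc(N2CCCC2)cc1)[C:4](C(C)C)=O.C(C([O-:1])=O)(C)C>>c1cc(-c2ccc(cc2)[C@@H]2[C@H](N(C(NCCC)=O)[C@@H]2C#N)C[O:6][C:4](C(C)C)=O)ccn1.[OH:1]C(C(C)C)=O.c1(cc[n:8]cc1)N1CCCC1`. What do they show? The substrate has a ring of four atoms, one of them nitrogen, and that ring bears a cyano group and an aryl group. Its hydroxymethyl arm ends in O6 and H6. In the isobutyryl pyrrolidinopyridinium, the acyl carbon C4 is bonded to N8, which bears the positive charge. The isobutyrate bears the negative charge on O1. In the products, O6 is bonded to C4 in an ester, the former H6 is bonded to O1, and N8 is a neutral ring nitrogen. O6-C4 and H6-O1 form, while C4-N8 and O6-H6 break.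

In kind, the step is an acyl transfer from an acyl pyridinium ion to an alcohol, with a carboxylate taking the proton.

What has to be known? The height of the barrier, and where H6 stands between O6 and O1 at the saddle point.

The forecaster saw the drawings, the bonds that change, the method and what was asked, but no number. The forecaster reasoned that the pyrrolidino group would make C4 less electrophilic. The forecaster thought that the isopropyl group next to C4 would hinder attack. A further modest penalty might come from the ring beside the alcohol. The forecaster pictured the reactants as a tightly bound ion pair and judged that part of this binding would have to be paid for as charge was neutralised. Against these costs, it reasoned that charge annihilation should give a strong driving force and that the base should be in position. The forecaster weighed both sides and guessed a figure for the barrier.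

For the proton, the forecaster reasoned that the hydroxyl group would become much more acidic as O6 bound to the positive acyl carbon. It expected H6 to lie beyond the midpoint towards the carboxylate. The forecaster thought that the strength of the carboxylate as a base would support this too. It guessed an H6-O1 distance close to that of a nearly formed acid, and it guessed a stretched O6-H6 distance.

Now the energies must be pinned down, and their basis with them.

Both energies and geometries rest on a neural network potential, OrbMol v2. The potential was fitted to ωB97M-V/def2-TZVPD. Electronic energies were corrected by a small network trained on related steps at the potential's target DFT level.

Gas-phase electronic energy is meant, measured from the path's first minimum; at the reactant end the molecules lie together as one complex.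

What is the balance of the whole step? The calculation arrives at an energy of reaction of -14.1 kcal/mol between the two end minima, with the products still together as one complex. And how high is the barrier? The answer is a 5.0 kcal/mol barrier; the blind guess of 11.0 kcal/mol for the barrier turned out 6.0 kcal/mol too high. A single arrangement and conformer of the partners was followed, and a lower one is not ruled out.

What holds C4 in the transition structure? For the incoming oxygen there is an O6-C4 distance of 1.37 Å at the end of the path beside O6-C4 of length 1.97 Å in the transition state. For the ring nitrogen there is a C4-N8 distance of 1.47 Å in the path's first minimum beside C4-N8 measuring 1.52 Å in the transition structure.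

Distances alone leave the strength of each contact open. Bond orders are Wiberg values, by GFN2-xTB. The carbon contacts carry a bond order of 0.30 for O6-C4 at the saddle point and a bond order of 0.83 for C4-N8. The two contacts of the proton carry a bond order of 0.39 for O6-H6 and a bond order of 0.44 for H6-O1.

That leaves the proton's distances. What of the bond that H6 leaves? The optimised structures have O6-H6 at 1.01 Å at the path's reactant end beside O6-H6 at 1.20 Å in the transition structure. The guess of 1.33 Å for O6-H6 ended up 0.13 Å too long. The proton's new partner remains, with H6-O1 at 0.98 Å at the product end beside H6-O1 measuring 1.21 Å in the transition structure. The forecast of 1.12 Å for H6-O1 came out 0.09 Å too short. Electronic energies hold no zero-point energy, while a hydrogen moves in this step. At the end of this path the pyridine has left the carbon; a shallow tetrahedral adduct on the way is not ruled out at the reference level.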